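Two bonds have to be made in `[CH2:9]=[N+:5]=[N-:1].C[C:4](C(=O)C(F)(F)F)=[CH2:6]>>C[C@@:4]1(C(=O)C(F)(F)F)[CH2:9][N:5]=[N:1][CH2:6]1`: C9-C4 forms between the carbon of diazomethane and the substituted alkene carbon, and N1-C6 forms between the terminal nitrogen and the alkene's methylene end; C9-N5 drops to a single bond, and C4-C6 drops to a single bond. No bond is drawn as breaking outright. Diazomethane is a chain of three heavy atoms: C9 carries two hydrogens and a double bond to N5, which bears a positive formal charge, and N5 is double-bonded to the terminal N1, which bears a negative formal charge. The other molecule is a ketone with an alkene on one side: its carbonyl carbon bears a trifluoromethyl group and is joined to C4. C4 also carries a methyl group and a double bond to C6, and C6 carries two hydrogens. The product holds a new ring of five atoms, C4, C9, N5, N1 and C6, with the two nitrogens adjacent and free of formal charge. C9 and C6 are now ring methylene carbons, and C4 has four carbon neighbours.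

The numbers of 30 reactions of our own computing, each, as drawn, a 1,3-dipolar cycloaddition of a diazo compound to an alkene, stand together on a card (a summary in numbers, counted over reactions of one class) of this reaction's class; all of them pair a diazo compound with 1,1-dicyanoethene, N-allylmaleimide, or a monosubstituted or 1,1-disubstituted alkene; the card takes, of each reaction, the path that bonds the substituted carbon of the alkene to the carbon end of the dipole. Electronic energies throughout, at ωB97M-V/def2-TZVP//B3LYP-D3(BJ)/def2-SVP in the gas phase; barriers are measured from the separated molecules. The card's median barrier is 14.1 kcal/mol, and eight of ten of its barriers lie between 9.1 kcal/mol and 20.5 kcal/mol. Estimating each member by the median of all the others gives a mean absolute error of 3.9 kcal/mol, and 30% of the members come out within two kcal/mol. For this reaction the estimate, the median of the other members, is 14.2 kcal/mol. The barrier that the calculation finds for this reaction is 12.8 kcal/mol. Of the card's barriers eight in ten fill a range, and this one lies inside it. At 1.4 kcal/mol too high, the estimate's miss is smaller than the card's mean error of 3.9 kcal/mol. At the saddle point, for C9-C4 the card's middle eight tenths run from 2.26 Å to 2.42 Å, the card's estimate is 2.33 Å, the calculated length 2.29 Å; for N1-C6 the card's middle eight tenths run from 1.92 Å to 2.17 Å, the card's estimate is 2.09 Å, the calculated length 2.10 Å.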